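Bonds to make and break, read off `C[C:2](=[O:4])[SiH2:3]c1ccc(C#N)cc1>>C[C:2][O:4][SiH2:3]c1ccc(C#N)cc1`: Si3-O4 forms, Si3-C2 breaks. The step drawn here, read from left to right, is a 1,2-shift of silicon from carbon to oxygen in an acylsilane.

Left side for now. The reactant is an acylsilane built around C2, the carbonyl carbon. As drawn, C2 bears three partners: a methyl group, O4 through a double bond, and Si3 through a single bond. O4 has no other neighbour. Si3 is a silicon with four bonds: one to C2, two to hydrogens, and one to a benzene ring. That ring has six carbons, and the cyano group stands para to silicon, on the ring carbon opposite the one that bears Si3. No formal charge is drawn on any atom of the molecule.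

Only three atoms carry labels, and they form a chain: O4 to C2 to Si3, with C2 in the middle. Reactant and product hold the same atoms, so the two are isomers.

Now the changes, one bond at a time. Silicon changes partner, from C2 to O4, and it takes its two hydrogens and its ring along. Si3-C2 breaks. Si3-O4 forms. C2-O4 drops to a single bond. The methyl group remains on C2, and the cyano group and the ring stay untouched.

New in the product `C[C:2][O:4][SiH2:3]c1ccc(C#N)cc1` is the link from O4 to silicon, which puts O4 in the middle of the chain, bonded to C2 and to Si3. C2 now bears two bonds, one to the methyl group and one to O4.

B3LYP-D3(BJ)/def2-SVP, gas phase, for energies, geometries and harmonic frequencies alike; in this class one molecule passes through the saddle point, and both barriers count from the reactant at its lowest located minimum. The energy that vibrations keep at absolute zero, the zero-point energy, differs between starting point and saddle point: that difference is added. 34.8 kcal/mol in electronic energy, 34.1 kcal/mol with zero-point energy: a correction of -0.7 kcal/mol. In the 81 reactions counted for this class the median correction is -0.7 kcal/mol, four in five from -1.1 kcal/mol to -0.4 kcal/mol. Among these reactions a correction of -0.7 kcal/mol brought the electronic barrier to the one with zero-point energy, within a margin of 0.4 kcal/mol, in at least four cases in five. 34.8 kcal/mol less 0.7 kcal/mol leaves 34.1 kcal/mol; computed: 34.1 kcal/mol; the gap, 0.0 kcal/mol, lies inside the margin. On the same geometries the more reliable ωB97M-V/def2-TZVP gives this step an electronic barrier of 26.9 kcal/mol.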